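`C[SiH:6](C)[O:5]/[CH:4]=[CH:2]\[CH:1]=[N:9]\c1ccoc1>>C[SiH:6](C)[N:9](c1ccoc1)/[CH:1]=[CH:2]\[CH:4]=[O:5]`

`C[SiH:6](C)[O:5]/[CH:4]=[CH:2]\[CH:1]=[N:9]\C1CC1>>C[SiH:6](C)[N:9](C1CC1)/[CH:1]=[CH:2]\[CH:4]=[O:5]`

Read from left to right, both reactions drawn here are of one class: each is a 1,5-shift of a silyl group from oxygen to nitrogen.

The 3-furyl member and the cyclopropyl member share one open chain of five atoms and one silyl group. O5 carries Si6, which also bears two methyl groups and one hydrogen. O5 is bonded to C4, C4 is double-bonded to C2, C2 is singly bonded to C1, and C1 is double-bonded to N9. Each reactant is a silyl enol ether at one end of the chain and an imine at the other. In both reactions the N9-Si6 bond forms and the O5-Si6 bond breaks. Along the chain, C1-C2 and C4-O5 each rise to a double bond, while N9-C1 and C2-C4 each drop to a single bond. The one group that is changed stands on N9, an atom that gains a bond in the shift. In the 3-furyl member this group is a five-membered ring of four carbons and one oxygen, attached through a carbon that is not adjacent to the ring oxygen. In the cyclopropyl member it is a three-membered ring of carbons. Each product is an aldehyde, with C4 as its carbonyl carbon and O5 as its oxygen. Its N9 bears Si6, C1 and the ring group.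

For either member a barrier is the height above the reactant at its lowest located minimum; which barrier is the lower is said only for gaps over 1.0 kcal/mol; electronic energy and the gas phase apply to every barrier here; the geometries come from B3LYP-D3(BJ)/def2-SVP for both levels. At M06-2X/def2-TZVP one finds a barrier of 7.6 kcal/mol for the 3-furyl member and of 9.7 kcal/mol for the cyclopropyl member; the 3-furyl member's is the lower by 2.1 kcal/mol. The 3-furyl member comes to a barrier of 6.1 kcal/mol at ωB97M-V/def2-TZVP, the cyclopropyl member to one of 8.0 kcal/mol; the gap is 1.9 kcal/mol, and the lower barrier is the 3-furyl member's. The change from M06-2X/def2-TZVP to ωB97M-V/def2-TZVP moves the 3-furyl member's barrier by -1.5 kcal/mol and the cyclopropyl member's by -1.7 kcal/mol; with its sign, as the cyclopropyl member's barrier less the 3-furyl member's, the gap reads +2.1 kcal/mol and then +1.9 kcal/mol: a move of 0.2 kcal/mol. For the 72 pairs counted in this class, which 62 reactions make up, by size, the median move is 1.3 kcal/mol for a barrier and 0.4 kcal/mol for a gap, and eight gaps of ten move by 0.7 kcal/mol or less; among the 51 pairs with a called gap at M06-2X/def2-TZVP the order is the same at ωB97M-V/def2-TZVP for 50, the other way round for none and too close to call for 1; the count takes in this pair too. For a further pair of this class, the gap at ωB97M-V/def2-TZVP is estimated as the gap at M06-2X/def2-TZVP, plus or minus 0.7 kcal/mol in eight cases of ten; the barriers themselves move at least twice as far: 1.3 kcal/mol in the median against 0.4 kcal/mol; none of these numbers says how accurate either level is. For this pair the gap's move is 0.2 kcal/mol: within the 0.7 kcal/mol that covers eight cases of ten; and the order stands: the lower barrier is the 3-furyl member's at M06-2X/def2-TZVP and at ωB97M-V/def2-TZVP.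

How often such an estimate holds was counted on some computed cases of the class; for further cases it may hold less often.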